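`C[C:7](C)=[C:2]=O.C[C:5]#[C:6]C`

Two carbon-carbon bonds have to be made, C7-C6 and C2-C5, and two existing bonds, C7-C2 and C5-C6, change their bond order in `C[C:7](C)=[C:2]=O.C[C:5]#[C:6]C>>C[C:7]1(C)[C:2](=O)[C:5](C)=[C:6]1C`. The step drawn here, read from left to right, is a [2+2] cycloaddition of a ketene with an alkyne to a cyclobutenone. The ketene `C[C:7](C)=[C:2]=O` holds a chain of three atoms joined by two double bonds: C7, C2 and the oxygen. C7 stands at the carbon end of that chain and bears two methyl groups. C2 is the middle atom of the chain, bonded to C7 and to the oxygen and to nothing else. The alkyne `C[C:5]#[C:6]C` is a chain of four carbon atoms with the triple bond C5-C6 at its centre, and C5 and C6 each bear one methyl group. The two ends of the triple bond carry the same substituent, and the alkyne is symmetric as drawn. None of the four reacting carbons carries a hydrogen. The new bond C7-C6 joins the dimethyl-substituted carbon of the ketene to one alkyne carbon, and the new bond C2-C5 joins the carbonyl carbon to the other. C7-C2 drops to a single bond, and C5-C6 drops to a double bond. The carbon-oxygen double bond stays as drawn, and the four methyl groups stay on their carbons. Every atom of both reactants stands in the product, and nothing is split off. The product `C[C:5]1=[C:6](C)[C:7](C)(C)[C:2]1=O` contains a new four-membered ring of carbon atoms, in the sequence C7, C2, C5, C6. In this ring C2 is a carbonyl carbon, C7 has four carbon neighbours, two of them methyl groups, and C5 and C6 each bear a methyl group on the ring double bond. Counted from the separated molecules; in this class two molecules meet at the saddle point; all at B3LYP-D3(BJ)/def2-SVP, geometries and harmonic frequencies too, as ideal gases at 298.15 K and 1 atm each. From electronic to Gibbs free energy a barrier adds three changes: zero-point energy, thermal enthalpy, and entropy times minus the temperature. A correction of +13.0 kcal/mol leads from 18.5 kcal/mol in electronic energy to 31.5 kcal/mol in free energy. The entropy term alone comes to +13.3 kcal/mol: at the saddle point two molecules move as one unit, and free motion has turned into vibration. In the 70 reactions counted for this class the median correction is +11.9 kcal/mol, four in five from +10.2 kcal/mol to +13.6 kcal/mol; here it lies inside that range. For a further reaction of the class: its electronic barrier plus 11.9 kcal/mol, margin 1.7 kcal/mol: enough in at least four of five counted reactions. This reaction's own sum, 30.4 kcal/mol, misses the computed 31.5 kcal/mol by 1.1 kcal/mol: inside the margin.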